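`Cl[C:2](=[CH2:1])[CH:5]=[O:4].CCO[CH:7]=[CH2:8]`

Look at the two structures with nothing else in hand. The forecaster thought at once of a six-membered ring closing from four atoms of one molecule and two of the other. It reasoned that the chlorine and the carbonyl group should leave the four-atom component poor in electrons. It reasoned that the ethoxy group on C7 should make the two-atom component rich in electrons. From that mismatch the forecaster concluded that the two new bonds would not grow to the same extent at the same moment.

Which bond was expected to go ahead? The forecaster argued that positive character would build on C7 as C1-C8 starts to form, and that the ethoxy oxygen would steady that charge by donation. O4 was thought to be reaching for a carbon already stabilised, so its bond to C7 could wait. One would therefore expect the carbon-carbon contact to be moderately short at the saddle point and the oxygen-carbon contact to be long. For the barrier, the forecaster reasoned that two partners activated in complementary directions should meet a moderate climb, and that organising two molecules would add to it. It also expected a strongly exergonic reaction. With one bond advanced and the other only starting, the forecaster judged that the transition state would lie early on the path.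

Now you can name the players properly: partner A is `[CH2:1]=[C:2](Cl)[CH:5]=[O:4]`, which bears C1, C2, O4 and C5, and partner B is `[CH2:8]=[CH:7]OCC`, which bears C7 and C8. Read the drawn structures with me. C1-C8 forms and O4-C7 forms, and that closes a ring of six atoms in the product. Inside partner A, C1-C2 drops to a single bond, C2-C5 rises to a double bond and C5-O4 drops to a single bond. In partner B, C8-C7 drops to a single bond. The chlorine stays on C2 and the ethoxy group stays on C7 throughout. The reacting atoms form a ring of six atoms at the transition state, and the arrangement treated is the exo one.

How close have the carbon ends come at the saddle point? The optimised structure has C1-C8 measuring 1.99 Å at the transition state. The forecast of 2.15 Å for C1-C8 is 0.16 Å longer than the calculated value. For scale, the same pair ends as C1-C8 measuring 1.53 Å at the product end of the path.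

And the oxygen end? There the geometry shows O4-C7 measuring 2.48 Å at the transition state. On this second distance, the forecast of 2.75 Å for O4-C7 is 0.27 Å longer than the calculated value. The finished bond is O4-C7 measuring 1.43 Å at the product end of the path.

Distances are one ruler; you also want to know how much bonding there is. A word on definitions: the charges are IAO charges and the bond orders are of Wiberg's kind, in the IAO basis. By that ruler, C1-C8 has made 50% of its change in bond order at the transition state, and O4-C7 has made 15% of its change in bond order. Over both bonds, the two forming bonds have made 33% of their change in bond order on average. Where does that place the saddle point along the path? The blind forecast that the transition state would be early holds: this is an early transition state.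

What has happened to the electrons between the two molecules meanwhile? In the calculation, partner B has given up 0.30 e of charge at the transition state.

That leaves the height of the climb. Before any energy, the convention: what follows is free energy (harmonic, 1 M) at B3LYP-D3(BJ)/def2-SVP in the gas phase wherever nothing else is named, with each barrier counted from the complex of the two partners. The end of the path lies at a -21.8 kcal/mol reaction energy in free energy (harmonic, 1 M) between the minima at the two ends of the path at B3LYP-D3(BJ)/def2-SVP in the gas phase. For the climb itself the calculation finds a barrier in free energy (harmonic, 1 M) above the complex of the two partners at B3LYP-D3(BJ)/def2-SVP in the gas phase that comes to 18.1 kcal/mol. As to that figure, the blind forecast of 17.0 kcal/mol for the barrier in free energy (harmonic, 1 M) above the complex of the two partners at B3LYP-D3(BJ)/def2-SVP in the gas phase lies 1.1 kcal/mol under the calculated value and counts as a hit.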